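Notes for later. What the forecaster could see: the structures, the bonds that change, the level, the medium and what was asked. What it could not see: any number of the calculation. Everything below starts from the drawing: `C[C:2](=[O:7])[CH:1]=[C:8]=[O:3].C[C:6](c1c(F)c(F)c(F)c(F)c1F)=[O:5]>>C[C:2]1=[CH:1][C:8](=[O:3])[O:5][C@@:6](C)(c2c(F)c(F)c(F)c(F)c2F)[O:7]1`

As drawn, from left to right, this step is a [4+2] cycloaddition of an alpha-oxoketene with a carbonyl compound to a 1,3-dioxin-4-one.

Partner A is `C[C:2](=[O:7])[CH:1]=[C:8]=[O:3]`, which bears C1, C2, O3, O7 and C8, and partner B is `C[C:6](=[O:5])c1c(F)c(F)c(F)c(F)c1F`, which bears O5 and C6.

Reading the drawing atom by atom: C6 carries O5, a methyl group and a pentafluorophenyl ring. C8 is the central ketene carbon with O3 on it, O7 sits on C2, and C1 links C2 to C8. In the product O7-C6 and C8-O5 are the new bonds, C2-C1 rises to a double bond, and O7-C2, C1-C8 and C6-O5 each drop to a single bond. The drawn product carries a six-membered ring. Three questions come off that drawing: how high the barrier is, how long the new bonds are at the transition state, and what the transition state looks like.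

The forecaster reasoned that C8 would be strongly electrophilic and the natural first contact for O5. The forecaster judged that the pentafluorophenyl group would pull electron density from C6 and help the closure there, but that it would also weaken O5 as a nucleophile. The forecaster concluded that C8-O5 would be short at the transition state and that O7-C6 would stay much longer. On the height, the forecaster argued that a ketone should be a poorer partner here than an aldehyde. It expected the electron-poor aryl ketone to be a weaker oxygen nucleophile too, so the barrier should be higher than for a simple aldehyde. The forecaster assumed a strongly exothermic closure with one bond well formed and the other lagging. The forecaster concluded that the transition state should be central.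

Height first. Unless something else is named, an energy here is an electronic energy at ωB97M-V/def2-TZVP on geometries from B3LYP-D3(BJ)/def2-SVP in the gas phase, and a barrier is counted from the separated molecules. The calculation arrives at a barrier in electronic energy above the separated molecules at ωB97M-V/def2-TZVP//B3LYP-D3(BJ)/def2-SVP in the gas phase that comes to 3.2 kcal/mol. The blind forecast of 21.0 kcal/mol for the barrier in electronic energy above the separated molecules at ωB97M-V/def2-TZVP//B3LYP-D3(BJ)/def2-SVP in the gas phase was 17.8 kcal/mol too high. For the step as a whole, the calculation gives a -28.1 kcal/mol reaction energy in electronic energy between the separate, relaxed molecules of the two sides at ωB97M-V/def2-TZVP//B3LYP-D3(BJ)/def2-SVP in the gas phase.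

Next, the price of reshaping the partners. The electronic distortion energy of partner A at B3LYP-D3(BJ)/def2-SVP in the gas phase, 16.0 kcal/mol, is larger than that of partner B, 3.6 kcal/mol. Set against it stands an electronic interaction energy of -22.6 kcal/mol between the two distorted partners at the transition state at B3LYP-D3(BJ)/def2-SVP in the gas phase. For the frontier orbitals, the gap from the HOMO of partner B to the LUMO of partner A at B3LYP-D3(BJ)/def2-SVP, 5.8 eV, is larger than the gap from the HOMO of partner A to the LUMO of partner B at B3LYP-D3(BJ)/def2-SVP, 4.8 eV.

Now the geometry of the new bonds. The optimised structure has O7-C6 measuring 2.17 Å at the transition state. The forecast of 2.35 Å for O7-C6 was 0.18 Å too long. Turning to the other new bond, the calculation shows C8-O5 measuring 1.93 Å. The forecast of 1.85 Å for C8-O5 was 0.08 Å too short, which counts as a hit. For scale, the same two bonds appear as O7-C6 measuring 1.44 Å at the product end of the path and C8-O5 measuring 1.39 Å.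

Then the electrons. By bond order is meant the Wiberg bond order in the IAO basis, by charge the IAO charge, at B3LYP-D3(BJ)/def2-SVP. The two new bonds carry O7-C6 with a bond order of 0.18 at the transition state and C8-O5 with a bond order of 0.31. Inside partner A the transition state has C2-C1 with a bond order of 1.22, O7-C2 with a bond order of 1.60 and C1-C8 with a bond order of 1.42. The ketene end shows C8-O3 with a bond order of 2.01. Over on partner B, the carbonyl shows C6-O5 with a bond order of 1.58. On charge, partner A has taken up 0.10 e of charge at the transition state, and partner B has given up 0.10 e of charge at the transition state.

Last question, the look of the transition state. O7-C6 has covered 19% of the way to its product bond order at the transition state, and C8-O5 has covered 32% of the way to its product bond order. The two forming bonds have made 25% of their change in bond order on average. The blind forecast that the transition state would be central does not hold: this is an early transition state.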